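In `C[C:2](=[O:6])[N:8](c1ccc(Br)cc1)[SiH3:4]>>C/[C:2]([O:6][SiH3:4])=[N:8]\c1ccc(Br)cc1`, Si4-O6 forms. In the same step, Si4-N8 breaks. As drawn, from left to right, this step is a 1,3-shift of a silyl group from nitrogen to oxygen. The reactant `C[C:2](=[O:6])[N:8]([SiH3:4])c1ccc(Br)cc1` is an amide with three substituents on its nitrogen and no hydrogen there. N8 is bonded to the carbonyl carbon C2, to the silicon Si4 and to a phenyl ring that bears bromine para to N8. C2 carries a methyl group, a double bond to O6 and a single bond to N8. Si4 carries three hydrogens, and its fourth bond runs to N8. O6 is bonded to C2 alone, and the reactant as drawn has no bond between O6 and Si4. N8 and O6 are both attached to C2, and two bonds separate them along the chain through that carbon. Alongside the exchange of partners at silicon, the two bonds of this chain change order: N8-C2 rises to a double bond and C2-O6 drops to a single bond. The methyl group, the bromine and the phenyl ring keep the attachments they have in the reactant. In the product `C/[C:2](=[N:8]\c1ccc(Br)cc1)[O:6][SiH3:4]`, O6 bears Si4 and N8 bears only C2 and the ring, with the methyl group and the ring drawn on the same side of the new double bond. Reactant and product are isomers, and both are drawn with no formal charge on any atom. Both barriers are electronic energies in the gas phase, counted from the reactant at its lowest located minimum, on geometries from B3LYP-D3(BJ)/def2-SVP. This step's barrier is 11.0 kcal/mol at B3LYP/def2-SVP and 12.2 kcal/mol at B3LYP-D3(BJ)/def2-SVP: it moves by +1.2 kcal/mol. Of its class 137 steps are computed alike: for them that move has a median of +1.0 kcal/mol, and eight of ten lie between +0.6 kcal/mol and +1.5 kcal/mol: this step lies inside that span. Add the class's median to a barrier at B3LYP/def2-SVP: in eight of ten or more of these steps the sum lay within 0.5 kcal/mol of the barrier at B3LYP-D3(BJ)/def2-SVP; on a next step of the class allow for as much. On this step itself 11.0 kcal/mol with the median added gives 12.0 kcal/mol, 0.2 kcal/mol from the 12.2 kcal/mol at B3LYP-D3(BJ)/def2-SVP: within that allowance; without the median added the miss is 1.2 kcal/mol; this step is one of the 137 steps counted.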